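What can be read off the drawings before any energy is asked for? The diene `[CH2:1]=[CH:5][C:2](=[CH2:6])Cl` carries a chlorine on C2, an inner carbon, while its ends C1 and C6 are plain methylene groups. The alkene `[CH2:9]=[C:4](C)[N+](=O)[O-]` carries a methyl group and a nitro group, both on C4, and its other end C9 is again a methylene group. Two bonds form, C1-C9 and C6-C4, and they close the six-membered ring of `C[C@@:4]1([N+](=O)[O-])[CH2:9][CH2:1][CH:5]=[C:2](Cl)[CH2:6]1`. In the drawn product C5-C2 rises to a double bond, while C1-C5, C2-C6 and C4-C9 drop to single bonds, and C4 has four carbon or nitrogen neighbours and no hydrogen. At the saddle point the reacting atoms form a ring of six atoms, in the exo shape.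

How high would one place the climb from the drawings alone? The forecaster reasoned that the nitro group draws electron density from C9 and C4 and should thereby ease the addition. It thought the chlorine on C2 would neither help nor hinder to any degree. The forecaster judged that the methyl group on C4 should make the approach to that carbon costlier. It also expected this orientation of the two partners to be somewhat slower than the alternative one. For the reaction energy the forecaster argued that two pi bonds traded for two sigma bonds should release a great deal. It expected that release to be tempered by the quaternary carbon and by the nitro group's lost conjugation with the alkene.

Before a number can mean anything, its convention has to be known: energies are given in electronic energy at ωB97M-V/def2-TZVP//B3LYP-D3(BJ)/def2-SVP in the gas phase, unless something else is named, and a barrier is counted from the separated molecules. For this saddle point the calculation finds a barrier of 17.9 kcal/mol in electronic energy above the separated molecules at ωB97M-V/def2-TZVP//B3LYP-D3(BJ)/def2-SVP in the gas phase. Concerning that height, the blind forecast of 21.0 kcal/mol for the barrier in electronic energy above the separated molecules at ωB97M-V/def2-TZVP//B3LYP-D3(BJ)/def2-SVP in the gas phase came out 3.1 kcal/mol too high. What lies on the far side? The ring product is reached with a -50.5 kcal/mol reaction energy in electronic energy between the separate, relaxed molecules of the two sides at ωB97M-V/def2-TZVP//B3LYP-D3(BJ)/def2-SVP in the gas phase. The blind forecast of -34.0 kcal/mol for the reaction energy in electronic energy between the separate, relaxed molecules of the two sides at ωB97M-V/def2-TZVP//B3LYP-D3(BJ)/def2-SVP in the gas phase came out 16.5 kcal/mol too high.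

Is the electronic figure the only one this saddle point can bear? Vibrations come next: going from electronic energy to electronic energy with zero-point energy at B3LYP-D3(BJ)/def2-SVP in the gas phase raises the barrier, counted from the separated molecules, by 1.8 kcal/mol. With thermal terms included, the optimised structures yield a barrier of 18.9 kcal/mol in enthalpy above the separated molecules at ωB97M-V/def2-TZVP//B3LYP-D3(BJ)/def2-SVP in the gas phase. The next kind of energy gives a barrier of 33.1 kcal/mol in free energy (harmonic, 1 atm) above the separated molecules at ωB97M-V/def2-TZVP//B3LYP-D3(BJ)/def2-SVP in the gas phase. Does the handling of the soft vibrations matter? Treated the other way, the same saddle point has a barrier of 33.4 kcal/mol in free energy (low modes after Grimme, 1 atm) above the separated molecules at ωB97M-V/def2-TZVP//B3LYP-D3(BJ)/def2-SVP in the gas phase. One choice remains. The standard state of a free energy for dissolved species fixes every species at a concentration of one mole per litre in place of a gas at one atmosphere. On that footing the computed value is a barrier of 31.2 kcal/mol in free energy (harmonic, 1 M) above the separated molecules at ωB97M-V/def2-TZVP//B3LYP-D3(BJ)/def2-SVP in the gas phase.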